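Question: for the step `C/[CH:1]=[C:7](\O)[C:5](=O)[CH:6]=O>>C[C@@H:1]1[C:5](=O)[C@@:7]1(O)[CH:6]=O`, how high is the barrier, how long are C5-C1 and C5-C6 at the saddle point, and what kind of transition state is it?

On seeing the structures, the forecaster pictured a single reorganisation of the carbon skeleton. The forecaster thought of it as a shift of the formyl group joined to the closure of a small ring. What the drawn structures themselves say is this. The reactant is `C/[CH:1]=[C:7](\O)[C:5](=O)[CH:6]=O`, an open chain. The product is `C[C@@H:1]1[C:5](=O)[C@@:7]1(O)[CH:6]=O`, in which C1, C5 and C7 make up a ring of three atoms. Between the two pictures C5-C1 forms, C7-C6 forms and C5-C6 breaks. C7 carries the hydroxyl group on both sides, and in the product it carries the formyl carbon C6 as well. The four reacting atoms C1, C5, C6 and C7 form a ring at the saddle point.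

The forecaster reasoned that the hydroxyl group could support the carbon that receives the formyl group. In the forecaster's view a formyl group would otherwise be a poor group to shift. The forecaster judged the three-membered ketone to be a costly arrangement beside the conjugated open chain. The reaction was therefore expected to cost energy. From that cost the forecaster inferred that the transition state should look like the product and so be late. The ring-closing bond was accordingly expected to be already short for a forming bond, and the breaking bond was expected to be strongly stretched. The forecaster argued that breaking a carbon-carbon bond and twisting the conjugated chain would demand a high barrier.

Now the calculation, geometry to begin with. The saddle point shows lengths of 1.66 Å for C5-C1 and 2.22 Å for C7-C6 and 1.82 Å for C5-C6 at the transition state. A word on terms is needed for the next numbers: by bond order is meant the Wiberg bond order in the IAO basis, by charge the IAO charge, at B3LYP-D3(BJ)/def2-SVP on the data set's geometries. For the ring-closing bond the calculation gives C5-C1 with a bond order of 0.69 at the transition state, and for the breaking bond C5-C6 with a bond order of 0.47. The second new bond appears as C7-C6 with a bond order of 0.24, and the former double bond as C7-C1 with a bond order of 1.07. On how much of its change each new bond has made: C5-C1 stands at 68% of its change in bond order, and C7-C6 stands at 23% of its change in bond order. For the breaking bond, C5-C6 stands at 50% of its change in bond order. On the two bonds that meet at C5: C5-C1 is further along than C5-C6 at the transition state. Over the whole set, the three forming and breaking bonds have made 47% of their change in bond order on average at the transition state. The calculation also gives a synchronicity of 0.74 at the transition state.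

The energies need a convention: unless something else is named, an energy here is an electronic energy at B3LYP-D3/TZVP in the gas phase, and a barrier is counted from the reactant as the data set optimised it on its own. The energies are the RGD1 data set's own, at B3LYP-D3/TZVP; the set assigned the saddle point to this reaction with a trained classifier and reports no path followed from it at a DFT level; bond orders and charges are ours, at B3LYP-D3(BJ)/def2-SVP on the data set's geometries. For the forward direction the calculation gives a barrier of 82.9 kcal/mol in electronic energy at B3LYP-D3/TZVP in the gas phase (above the reactant as the data set optimised it on its own). Between the two sides it gives a reaction energy of 27.9 kcal/mol in electronic energy at B3LYP-D3/TZVP in the gas phase (between the molecules of the two sides, each as the data set optimised it on its own). For the way back it gives a 55.0 kcal/mol reverse barrier in electronic energy at B3LYP-D3/TZVP in the gas phase (above the product as the data set optimised it on its own).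

The verdicts come guess by guess. On the height: the blind forecast of 52.0 kcal/mol for the barrier in electronic energy at B3LYP-D3/TZVP in the gas phase (above the reactant as the data set optimised it on its own) came out 30.9 kcal/mol too low. On the ring-closing bond: the blind forecast of 1.95 Å for C5-C1 at the transition state came out 0.29 Å too long. On the breaking bond: the forecast of 2.05 Å for C5-C6 came out 0.23 Å too long. On the character of the saddle point: the blind forecast that the transition state would be late does not hold: this is a central transition state.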